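The single reactant of `C=[C:2](C)[NH:7][CH2:1][C:3](=C)N>>[NH:7]=[CH2:1].C=[C:2](C)[C:3](=C)N` is a secondary amine: N7 carries one hydrogen and is bonded to two carbons, the methylene carbon C1 and the alkene carbon C2. The steps classed with this one are steps that start from one molecule, taken from two public data sets and computed anew; they share one pattern of bonds with it: a carbon-carbon bond forms, a carbon-carbon bond breaks, a carbon-nitrogen bond breaks and a carbon-nitrogen single bond becomes a double bond. The sorting looks at the changing bonds and at which of them share an atom, at nothing beyond in the molecule; the members hold up to 10 non-hydrogen atoms. Besides N7, C2 bears a methyl group and a methylidene group, the latter through a carbon-carbon double bond. C1 bears two hydrogens and links N7 to C3. C3 is a second alkene carbon, with a methylidene group of its own and a primary amino group. The reacting atoms are joined as a chain, C2, N7, C1, C3, and its two ends, C2 and C3, are the alkene carbons. Two bonds break in the step, N7-C2 and C1-C3, and C3-C2 forms, a new bond between the two ends of that chain. At the saddle point the reacting atoms C1, N7, C2 and C3 form a ring of four atoms. One molecule gives two. C1-N7 rises to a double bond in methanimine, `[CH2:1]=[NH:7]`, where C1 bears two hydrogens and N7 one. The other product is the diene `C=[C:2](C)[C:3](=C)N`, whose two carbon-carbon double bonds are linked through the new bond, so that C2 now bears C3 in place of N7, and C3 bears C2 in place of C1.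
One level throughout, B3LYP-D3(BJ)/def2-SVP, geometries and harmonic frequencies included; 298.15 K, an ideal gas at 1 atm; in this class one molecule passes through the saddle point; each barrier is taken from the minimum at the reactant end of the path. A Gibbs free energy of activation adds to the electronic barrier the changes in zero-point energy, thermal enthalpy and, times minus the temperature, entropy. In free energy the barrier of this step reads 93.3 kcal/mol, in electronic energy 97.2 kcal/mol: they differ by the correction, -3.9 kcal/mol. -3.0 kcal/mol is the median correction over 151 of the class's steps, and -4.1 kcal/mol to -1.5 kcal/mol holds four in five of them; the step told here lies inside that range. Taking 3.0 kcal/mol off the electronic barrier of each of these steps gave the one in free energy to within 1.5 kcal/mol in at least four cases in five: the margin to keep. The rule's answer for this step is 94.2 kcal/mol, the calculated barrier 93.3 kcal/mol; they part by 0.9 kcal/mol: inside the margin.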